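What could be seen before any calculation? The forecaster had the two reactants, `CC(=O)[N:9]=[C:4]=N` and `C=[CH2:7]`, the product `[H]/N=[C:4](/[NH:9]C(C)=O)[CH:7]=C`, and the list of bonds that change. It had no geometry and no energy of the saddle point. Read off the drawings, C4-C7 forms, N9-H7 forms and C7-H7 breaks, while N9-C4 drops to a single bond. The reacting atoms C4, C7, H7 and N9 close a ring of four atoms at the transition state.

How high should the barrier be? The forecaster reasoned that a four-centre addition of this kind would be electronically unfavourable. It reasoned that the vinylic bond to H7 should be hard to give up. Against that, the forecaster thought the acetyl group on N9 would make C4 a better target for attack by the alkene, and it thought the lone pair on N9 could take up H7. The forecaster also argued that the same acetyl group should make N9 a poorer base, and that the angle at H7 would be acute. From this balance it expected a high barrier.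

What of the geometry? The forecaster expected a tight saddle point, with the carbon-carbon contact close to a bond. The hydrogen should sit between its two partners, it thought. The forecaster judged that an advanced heavy-atom bond and a partly transferred hydrogen would leave the transition state central.

The RGD1 data set gives the saddle point and the energies: electronic energies at B3LYP-D3/TZVP in the gas phase, each side as the set optimised it, each molecule on its own. Ours, on the set's geometries, are the bond orders (Wiberg, IAO basis) and the IAO charges, at B3LYP-D3(BJ)/def2-SVP. The set assigned the saddle point to this reaction with a trained classifier, and it reports no path followed from it at a DFT level.

The heavy-atom contact is the thing to know at the outset of the check. The optimised saddle point has C4-C7 measuring 1.65 Å at the transition state. On that distance, the forecast of 1.75 Å for C4-C7 came out 0.10 Å too long, which counts as a hit. Where does the hydrogen sit? The same geometry shows C7-H7 measuring 1.22 Å and N9-H7 measuring 1.60 Å. For the contact to nitrogen: the forecast of 1.40 Å for N9-H7 came out 0.20 Å too short.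

Lengths alone do not say how much bonding there is, and for that the bond orders have to be asked. They show C4-C7 with a bond order of 0.72, C7-H7 with a bond order of 0.54 and N9-H7 with a bond order of 0.23. The bond that changes only its order appears as N9-C4 with a bond order of 1.34. Expressed as shares of each bond's change, C4-C7 stands at 71% of its change in bond order, and N9-H7 stands at 26% of its change in bond order. For the breaking bond, C7-H7 stands at 44% of its change in bond order. Set side by side, at the transition state, C4-C7 is further along than N9-H7, and at the transition state, C4-C7 is further along than C7-H7. How even is the whole? The calculation returns a synchronicity of 0.74 at the transition state. On average the three forming and breaking bonds stand at 47% of their change in bond order at the transition state. As to where the saddle point lies between the two sides, the blind forecast that the transition state would be central holds: this is a central transition state.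

What remains to be known is the energy. The product side comes out with a -25.1 kcal/mol reaction energy. The way back has a reverse barrier above the product that comes to 86.0 kcal/mol. In the forward direction the data set has a barrier of 60.8 kcal/mol above the separate reactants. The blind forecast of 55.0 kcal/mol for the barrier came out 5.8 kcal/mol too low.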